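Let us start with what the forecaster had on the board: the structures, the bonds that change, the level and the medium, and not one number of the calculation. We draw the step as it stands: `C[C:7]([CH3:9])=[CH:3]/[C:8](C)=[N:6]/c1cc(F)cc(F)c1>>C[C:7](=[CH2:9])/[CH:3]=[C:8](/C)[NH:6]c1cc(F)cc(F)c1`.

As drawn, from left to right, this step is a [1,5] sigmatropic shift of hydrogen from a methyl group, cis to the imine carbon and facing the lone pair of nitrogen, to the nitrogen of a 1-azadiene, giving a dienamine.

Let us walk along the chain by label. C9 is a methyl carbon on C7, and it bears H9. C7 carries a second methyl group and is drawn double to C3. C3 bears one hydrogen and is joined to C8. C8 bears a methyl group and is drawn double to N6. N6 carries the difluorophenyl ring. On the right of the arrow the former H9 sits on N6. H9-C9 breaks and H9-N6 forms. C9-C7 rises to a double bond, C3-C8 rises to a double bond, C7-C3 drops to a single bond and C8-N6 drops to a single bond. We have three questions for this step. How high is the barrier, where does the hydrogen stand at the transition state, and how far have the bonds come there?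

Now the reasoning from the structures alone. The forecaster mistook C9, which is allylic, for an unactivated methyl carbon, and so reasoned that breaking its bond to H9 would cost a great deal. It reasoned that nitrogen would take up hydrogen better than carbon through its lone pair and its higher electronegativity, and that this should ease the barrier. The forecaster thought the difluorophenyl group should make nitrogen a slightly poorer acceptor and should stabilise the resulting amine. The forecaster judged reactant and product to be of comparable stability, so the transition state should be central. The forecaster pictured the hydrogen shared between C9 and N6 and expected it to stand closer to the smaller and more electronegative nitrogen.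

We turn to the calculation. For the energies, here the level is ωB97M-V/def2-TZVP//B3LYP-D3(BJ)/def2-SVP in the gas phase, energies are told in free energy (harmonic, 1 M) and a barrier is measured from the reactant at its lowest located minimum, save where something else is named. We take the two ends of the step to begin with, where the calculation gives a reaction energy of 7.0 kcal/mol between the reactant and the product, each at its lowest located minimum, in free energy (harmonic, 1 M) at ωB97M-V/def2-TZVP//B3LYP-D3(BJ)/def2-SVP in the gas phase. At this level the step is more uphill than the forecaster's guess of comparable stability implied. For the climb from the reactant we have a barrier that comes to 28.0 kcal/mol above the reactant at its lowest located minimum, in free energy (harmonic, 1 M) at ωB97M-V/def2-TZVP//B3LYP-D3(BJ)/def2-SVP in the gas phase; the blind forecast of 33.0 kcal/mol for the barrier in free energy (harmonic, 1 M) above the reactant at its lowest located minimum at ωB97M-V/def2-TZVP//B3LYP-D3(BJ)/def2-SVP in the gas phase proved 5.0 kcal/mol too high.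

What does the hydrogen do at the top of that climb? The saddle point comes with a single imaginary frequency of 1764i cm-1. Of the stretching of the two forming and breaking bonds in the imaginary mode, H9-N6 makes up 53%. On the carbon side we begin with an H9-C9 distance of 1.10 Å at the reactant end of the path. The optimised saddle point has an H9-C9 distance of 1.39 Å at the transition state, and the forecast of 1.40 Å for H9-C9 proved 0.01 Å too long, which counts as a hit. On the nitrogen side the path ends with an H9-N6 distance of 1.02 Å at the product end of the path. Back at the saddle point stands an H9-N6 distance of 1.31 Å at the transition state, and the forecast of 1.32 Å for H9-N6 proved 0.01 Å too long, which counts as a hit.

For the electrons we need one convention: charges are IAO charges and bond orders are Wiberg bond orders in the IAO basis, at B3LYP-D3(BJ)/def2-SVP. On the moving hydrogen we read a charge of 0.16 e on H9 at the reactant end of the path, beside a charge of 0.22 e on H9 at the transition state. The carbon it leaves has a charge of -0.39 e on C9 at the reactant end of the path, beside a charge of -0.46 e on C9 at the transition state. The nitrogen it reaches has a charge of -0.29 e on N6 at the reactant end of the path, beside a charge of -0.26 e on N6 at the transition state.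

Now the last question, how far the bonds have come. Around the hydrogen the calculation has an H9-C9 bond order of 0.45 and an H9-N6 bond order of 0.44. Along the chain we read a C9-C7 bond order of 1.32 and a C3-C8 bond order of 1.33. The same chain has a C7-C3 bond order of 1.44 and a C8-N6 bond order of 1.45. Along the path the bonds change in one stage. H9-C9 has covered 53% of the way to its product bond order at the transition state, and H9-N6 has covered 50% of the way to its product bond order. H9-C9 and H9-N6 are about equally far along at the transition state. On average the two forming and breaking bonds stand at 52% of their change in bond order at the transition state. The blind forecast that the transition state would be central holds: the saddle point is central.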